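In `N#CC[N:2]=[N+:5]=[N-:9].CN(C)[CH:8]=[CH2:6]>>CN(C)[C@@H:8]1[N:2](CC#N)[N:5]=[N:9][CH2:6]1`, which bonds change, and what does the calculation give for the barrier of this step?

The bonds to be made are N2-C8 and N9-C6. The double bonds that give way are N2-N5 and C8-C6: N2-N5 drops to a single bond, and C8-C6 drops to a single bond. As drawn, from left to right, this step is a 1,3-dipolar cycloaddition of an azide to an alkene.

Let us take the two molecules one at a time. The azide is `N#CC[N:2]=[N+:5]=[N-:9]`, a chain of three nitrogens, N2, N5 and N9, with a formal positive charge on N5 and a formal negative charge on N9. N2 is the end of the chain that bears the substituent, a methylene group joined to a cyano group. N9 is the terminal nitrogen and bears nothing else.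

The alkene is `[CH2:6]=[CH:8]N(C)C`, and its two carbons are unlike. C8 carries one hydrogen and a dimethylamino group. C6 is a methylene end with two hydrogens.

Each end of the azide chain meets one end of the alkene: N2 meets C8, the carbon with the dimethylamino group, and N9 meets C6, the methylene end. At the saddle point the reacting atoms form a ring of five atoms.

The product is `CN(C)[C@H:8]1[CH2:6][N:9]=[N:5][N:2]1CC#N`. New in it is a five-membered ring of N2, N5, N9, C6 and C8, with no formal charges left. N2 now bears the cyanomethyl group as well as its two ring bonds, and C8 is a stereocentre carrying hydrogen and the dimethylamino group.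

Barriers from the separated molecules, in electronic energy, in the gas phase, on geometries optimised at B3LYP-D3(BJ)/def2-SVP. This step's barrier reads 10.8 kcal/mol at B3LYP/def2-SVP and 3.8 kcal/mol at B3LYP-D3(BJ)/def2-SVP, a move by -7.0 kcal/mol. The 443 steps of its class computed alike show -7.8 kcal/mol in the median for that change, eight of ten between -9.4 kcal/mol and -6.3 kcal/mol: this step lies inside that span. For a next step of this class computed alike: add the class's median to the barrier at B3LYP/def2-SVP and allow for 1.6 kcal/mol: so near the sum came to the barrier at B3LYP-D3(BJ)/def2-SVP in eight of ten or more of these steps. For this step too the sum came within the allowance: 3.0 kcal/mol, 0.8 kcal/mol from its barrier at B3LYP-D3(BJ)/def2-SVP.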